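`[Rh+2:1]<-1<-2<-3<-4(<-[n:3]5c(nccc5-c5ccc6c([cH:5]5)sc(NC(C)=O)n6)Cc5ccccc5)([O:6]C(C(C)(C)C)=[O:4])<-[c]5(C)[c]4([c-]3([c]1([c]25C)C)C)C`

The organic partner is a benzothiazole with an acetylamino group on its thiazole ring and a pyrimidine on its benzene ring, and it sits on rhodium through the pyrimidine nitrogen N3. A benzyl group stands on the pyrimidine carbon beside N3. The step reads as follows: `[Rh+2:1]<-1<-2<-3<-4(<-[n:3]5c(nccc5-c5ccc6c([cH:5]5)sc(NC(C)=O)n6)Cc5ccccc5)([O:6]C(C(C)(C)C)=[O:4])<-[c]5(C)[c]4([c-]3([c]1([c]25C)C)C)C>>[Rh+2:1]1<-2<-3<-4<-5(<-[n:3]6c(ccnc6Cc6ccccc6)-c6[c:5]1c1sc(nc1cc6)NC(C)=O)(<-[c-]1(C)[c]5([c]2(C)[c]3([c]14C)C)C)<-[O:6]=C(C(C)(C)C)[OH:4]`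

The change drawn is a metalation of an aromatic carbon by rhodium, with the proton passed to a bound carboxylate. By the drawing, Rh1-C5 and H5-O4 form, and C5-H5 breaks. C5 is the benzene carbon between the carbon carrying the pyrimidine and the carbon carrying sulfur, and the new bond closes a five-membered ring through Rh1, N3 and C5. At the start Rh1 holds pentamethylcyclopentadienyl and pivalate. The pivalate holds the metal through O6 alone, and O4 is its carbonyl oxygen. At the start C5 is within reach of Rh1, a contact that is not drawn. Both geometries and energies stem from the neural network potential OrbMol v2.

The forecaster saw the drawing, the kind of step and a note on the starting form, and no number. It took the start for a prepared complex, with O4 facing H5 and C5 already touching rhodium, and judged that most of the cost of opening the carboxylate and bringing the arene in had been paid. It pictured a concerted six-membered saddle in which H5 moved to O4 as rhodium took C5. The electron-poor pyrimidine and the pull of the ring sulfur seemed to make H5 more acidic, the tertiary butyl group made the carboxylate a slightly stronger base, and the benzyl group pressing against the ring on the metal kept the barrier from being very small. It reckoned that the new metal-aryl and oxygen-hydrogen bonds offset the lost carbon-hydrogen bond and the weaker hold of the neutral acid through O6, leaving the step slightly downhill. It placed the saddle fairly late in proton transfer, with the metal-carbon bond nearly formed and the carbon-hydrogen bond clearly stretched.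

Now the calculation. The whole is a singly charged cation, taken without a counterion. OrbMol v2 approximates ωB97M-V/def2-TZVPD, and a small network taught at this level on like steps corrected the electronic energies. The barrier starts from the form with one free carboxylate arm, not from the chelate. Energies are gas-phase electronic energy, counted from the first minimum. The step climbs a 4.9 kcal/mol barrier. The path started from a single starting conformer. The forecast of 10.0 kcal/mol for the barrier proved 5.1 kcal/mol too high. The second minimum sits 13.0 kcal/mol below the first, leaving 17.9 kcal/mol for the reverse step. The guess for the end minus the start, -2.0 kcal/mol, was 11.0 kcal/mol too high. Zero-point energy is not part of the electronic energies, and a hydrogen moves in this step.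

On to the geometry. Rh1-O6 goes from 2.05 Å through 2.09 Å at the top of the barrier to 2.16 Å. At the top of the barrier the angle O6-Rh1-C5 comes to 98°. The angle N3-Rh1-C5 is 76° at the top of the barrier and 78° in the final form. At the top of the barrier the angle C5-H5-O4 comes to 165°. H5-O4 runs from 1.34 Å at the top of the barrier to 0.98 Å in the final form. Rh1-C5 measures 2.22 Å at the top of the barrier, against 2.54 Å in the starting form and 2.03 Å in the final form. On Rh1-C5 in the transition state the forecaster offered 2.19 Å, which is 0.03 Å too short. C5-H5 passes from 1.09 Å in the starting form to 1.30 Å at the top of the barrier. For C5-H5 in the transition structure the guess stood at 1.36 Å, 0.06 Å too long.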